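The bonds to be made and broken can be read from `[CH:2]#[N+:9][NH-:7].C1CC[C:1](=[O:4])C1>>C1CC[C:1]2(C1)[NH:7][N:9]=[CH:2][O:4]2`. As drawn, from left to right, this step is a 1,3-dipolar cycloaddition of a nitrile imine to a carbonyl group. Two bonds form, C2-O4 and N7-C1, and no bond breaks outright. O4-C1, the carbonyl group of cyclopentanone, drops to a single bond, and C2-N9, the triple bond of the nitrile imine, is drawn as a double bond in the product. The nitrile imine is a chain of three heavy atoms: C2 carries one hydrogen, N9 in the middle carries the positive formal charge, and N7 carries one hydrogen and the negative formal charge. C1 is the carbonyl carbon, held in a five-membered carbocycle by two methylene neighbours. The product has no formal charges. Its new five-membered ring runs C1, N7, N9, C2, O4, and C1 is the spiro atom shared with the carbocycle. Every barrier is taken from the separated molecules; barriers are told in electronic energy, at B3LYP-D3(BJ)/def2-SVP; no structure was relaxed in a solvent model: each such model acts on the gas-phase geometries as they are. This step's barrier stands at 8.0 kcal/mol in the gas phase and at 10.4 kcal/mol in a conductor-like polarizable continuum model of toluene; that makes a shift of +2.4 kcal/mol. Taking the 54 counted steps of the class together, the shifts centre on a median of +1.6 kcal/mol, with eight of ten inside +1.0 kcal/mol to +2.1 kcal/mol; this step, itself counted, lies above that span. When a further step of the class is taken up, the barrier in the gas phase plus 1.6 kcal/mol serves as the estimate of the one in the conductor-like model of toluene, the margin being 0.6 kcal/mol (so far does the span reach from its median); the margin is as wide as the shift scatters in the class and says nothing of a model's accuracy. This step's barrier by the rule is 8.0 kcal/mol plus 1.6 kcal/mol, which is 9.6 kcal/mol, and the calculation in the conductor-like model of toluene has 10.4 kcal/mol, so that 0.8 kcal/mol lies between the two, outside the margin; had nothing been added, 2.4 kcal/mol would lie between the two.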